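The forecaster could see the two drawn molecules, the list of bonds that change, and the method to be used. It could see no energy, no length and no bond order from the calculation.

What do the structures say? The whole change is `C[C:6]#[CH:9].[H]/N=[C:4](/C)[O:5][CH3:1]>>[O:5]=[CH2:1].[H]/N=[C:4](/C)[C:6](C)=[CH2:9]`. To name the molecules, partner A is `[H]/N=[C:4](/C)[O:5][CH3:1]`, which bears C1, C4, O5 and H1, and partner B is `[CH:9]#[C:6]C`, which bears C6 and C9. Partner A carries a methoxy group on the carbon of an imine, and partner B is an alkyne with one methyl group. H1 leaves the methyl carbon C1 and goes to the terminal alkyne carbon C9, so C1-H1 breaks and H1-C9 forms. C4-C6 forms between the imine carbon and the inner alkyne carbon. C4-O5 breaks, and C1 and O5 depart as `[CH2:1]=[O:5]`. The other product is `[H]/N=[C:4](/C)[C:6](=[CH2:9])C`. The reacting atoms H1, C1, O5, C4, C6 and C9 make a ring of six atoms at the saddle point.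

How high a barrier did the forecaster have in mind? The forecaster reasoned that a methyl group next to oxygen should be a poor giver of hydrogen. It reasoned that an alkyne with no polarizing substituent would offer no help to a cyclic flow of electrons. The forecaster thought that the imine nitrogen and the emerging carbonyl group would take something off the cost. A transfer of this sort between such partners was expected to need a strong thermal push.

What did it expect of the geometry? The forecaster argued that a hydrogen passing between two carbon atoms of like electronegativity should be shared roughly evenly at the saddle point. The breaking bond was expected to be somewhat stretched, and the forming bond was expected to be still a little long. The forecaster judged that four changing bonds, a demanding climb and a nearly thermoneutral change should place the transition state centrally.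

Where does the hydrogen stand at the saddle point? The optimised structure shows H1-C9 measuring 1.20 Å at the transition state, against H1-C9 measuring 1.09 Å at the product end of the path. On this forming bond, the blind forecast of 1.42 Å for H1-C9 at the transition state is 0.22 Å longer than the calculated value.

And the bond that the hydrogen leaves? The path starts with C1-H1 measuring 1.10 Å at the reactant end of the path, and the saddle point has C1-H1 measuring 1.60 Å at the transition state. The forecast of 1.38 Å for C1-H1 is 0.22 Å shorter than the calculated value.

What of the two bonds among the heavy atoms? The same structure has C4-C6 measuring 2.10 Å and C4-O5 measuring 1.49 Å. The motion across the saddle point belongs to a single imaginary frequency of 668i cm-1, and of the stretching of the four forming and breaking bonds in the imaginary mode, C1-H1 makes up 62%.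

How far has each bond come? A convention is needed here: bond orders are Wiberg bond orders in the IAO basis and charges are IAO charges, at B3LYP-D3(BJ)/def2-SVP. For the hydrogen, C1-H1 stands at 72% of its change in bond order at the transition state and H1-C9 stands at 71% of its change in bond order. For the heavy atoms, C4-C6 stands at 36% of its change in bond order and C4-O5 stands at 26% of its change in bond order. Over the set, on average the four forming and breaking bonds stand at 51% of their change in bond order. As to the place of the saddle point on the path, the blind forecast that the transition state would be central holds: this is a central transition state.

What does bending the two molecules cost? For the energies, barriers are counted from the complex of the two partners; unless something else is named they are given in electronic energy, in the gas phase, at ωB97M-V/def2-TZVP//B3LYP-D3(BJ)/def2-SVP. Split into its parts, the 64.3 kcal/mol of electronic energy to distort partner A, the 34.0 kcal/mol of electronic energy to distort partner B and the electronic interaction energy of -40.7 kcal/mol between them add up to the barrier of 57.6 kcal/mol in electronic energy above the separated molecules at B3LYP-D3(BJ)/def2-SVP in the gas phase.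

What is released from end to end? The calculation gives a reaction energy in electronic energy between the minima at the two ends of the path at ωB97M-V/def2-TZVP//B3LYP-D3(BJ)/def2-SVP in the gas phase that comes to -13.7 kcal/mol. At this level, the change runs further downhill than the nearly thermoneutral one that the forecaster expected.

How high is the climb from the complex? Computed, it comes out as a 73.7 kcal/mol barrier in electronic energy above the complex of the two partners at ωB97M-V/def2-TZVP//B3LYP-D3(BJ)/def2-SVP in the gas phase. Set against that value, the blind forecast of 45.0 kcal/mol for the barrier in electronic energy above the complex of the two partners at ωB97M-V/def2-TZVP//B3LYP-D3(BJ)/def2-SVP in the gas phase lies 28.7 kcal/mol under the calculated value.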